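The forecaster saw the two structures, the bonds that change, the level, the medium and what was asked, and no number of the calculation reached it. The step as drawn is `CO/[CH:4]=[CH:2]/[CH:7]=[CH2:5].FC(F)[CH:6]=[O:3]>>CO[C@@H:4]1[CH:2]=[CH:7][CH2:5][O:3][C@@H:6]1C(F)F`. As drawn, from left to right, this step is a hetero-Diels-Alder reaction of a diene with a heterodienophile. Partner A is `[CH2:5]=[CH:7]/[CH:2]=[CH:4]/OC`, which bears C2, C4, C5 and C7, and partner B is `[O:3]=[CH:6]C(F)F`, which bears O3 and C6.

The drawing can be read atom by atom. In partner A a chain of four carbons runs from C4 through C2 and C7 to C5, with the methoxy group on C4 and double bonds at C4-C2 and C7-C5. In partner B the carbonyl joins C6 to O3, and C6 carries the difluoromethyl group. Two bonds form, C4-C6 and C5-O3, and they close a product ring of six atoms. In the drawn product C2-C7 rises to a double bond, while C4-C2, C7-C5 and C6-O3 each drop to a single bond.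

The forecaster reasoned that the methoxy group on C4 would make partner A a good match for partner B. It thought the difluoromethyl group would lower the empty orbital of partner B. The forecaster argued that the carbonyl carbon should be the electrophilic end of partner B, and that C4-C6 should therefore lead and be the shorter of the two new bonds. It reasoned that C5-O3 would be largely established only on the way down to the product. The forecaster judged that the methoxy group should build its strongest nucleophilic character at the far end, C5, and that this channel should get only partial help from the polarity of the carbonyl. It expected the barrier to stand above that of the best-matched orientation. It guessed one value for the barrier and one length for each new bond, and it expected both bonds to be partly formed at a central transition state.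

The calculation locates a transition state with a single imaginary frequency of 526i cm-1. Along the path the bonds change in one stage, and along the path C4-C6 and C5-O3 change together. The structure at that saddle point has C4-C6 measuring 2.08 Å at the transition state. The forecast of 2.12 Å for C4-C6 turned out 0.04 Å too long, which counts as a hit. At the oxygen end it has C5-O3 measuring 1.96 Å. The forecast of 2.32 Å for C5-O3 turned out 0.36 Å too long. The guess that C4-C6 would be the shorter of the two new bonds did not hold.

The bond orders are of Wiberg's kind, in the IAO basis and the charges are IAO charges, at B3LYP-D3(BJ)/def2-SVP. How far have the bonds come? The saddle point carries a bond order of 0.44 for C4-C6 at the transition state and a bond order of 0.40 for C5-O3. The bonds already present in the chain of partner A come with a bond order of 1.45 for C2-C7, a bond order of 1.32 for C4-C2 and a bond order of 1.43 for C7-C5. The carbonyl of partner B stands at a bond order of 1.41 for C6-O3. C4-C6 stands at 45% of its change in bond order, and C5-O3 stands at 41% of its change in bond order. The forming pair comes with a synchronicity of 0.96 at the transition state. On average the two forming bonds stand at 43% of their change in bond order at the transition state. The blind forecast that the transition state would be central holds: the transition state is central.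

Charge passes between the molecules on the way up. Partner A has given up 0.28 e of charge at the transition state, and partner B has taken up 0.28 e of charge at the transition state. For the frontier orbitals, the gap from the HOMO of partner A to the LUMO of partner B at B3LYP-D3(BJ)/def2-SVP, 3.8 eV, is smaller than the gap from the HOMO of partner B to the LUMO of partner A at B3LYP-D3(BJ)/def2-SVP, 7.4 eV.

Now for the energies. Unless something else is named, an energy here is an electronic energy at ωB97X-D/def2-TZVP on geometries from B3LYP-D3(BJ)/def2-SVP in the gas phase and a barrier is counted from the separated molecules. Bending the two molecules into place has its price: the electronic distortion energy of partner A at B3LYP-D3(BJ)/def2-SVP in the gas phase, 27.1 kcal/mol, is larger than that of partner B, 17.0 kcal/mol. The 27.1 kcal/mol of electronic energy to distort partner A, the 17.0 kcal/mol of electronic energy to distort partner B and the electronic interaction energy of -27.4 kcal/mol between them add up to the barrier of 16.7 kcal/mol in electronic energy above the separated molecules at B3LYP-D3(BJ)/def2-SVP in the gas phase. A change of medium comes next. At B3LYP-D3(BJ)/def2-SVP, in electronic energy, a conductor-like polarizable continuum model of acetonitrile in place of the gas phase raises the barrier, counted from the separated molecules, by 1.1 kcal/mol. At B3LYP-D3(BJ)/def2-SVP, in electronic energy, the SMD (solvation model based on density) continuum model of toluene in place of the gas phase moves the barrier, counted from the separated molecules, by 0.4 kcal/mol: the two values count as about the same.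

The finished ring has C4-C6 measuring 1.55 Å at the product end of the path and C5-O3 measuring 1.42 Å. For the whole step the calculation has a reaction energy that comes to -24.8 kcal/mol in electronic energy between the separate, relaxed molecules of the two sides at ωB97X-D/def2-TZVP//B3LYP-D3(BJ)/def2-SVP in the gas phase.

That leaves the height of the climb. Level after level on the same structures (the saddle point and the minima on both sides, from B3LYP-D3(BJ)/def2-SVP), the barrier in electronic energy above the separated molecules in the gas phase reads 16.7 kcal/mol at B3LYP-D3(BJ)/def2-SVP, 24.3 kcal/mol at B3LYP/6-31G(d), 15.0 kcal/mol at PBE0-D3(BJ)/def2-SVP, 24.3 kcal/mol at ωB97M-V/def2-TZVP and 26.4 kcal/mol at ωB97X-D/def2-TZVP. The blind forecast of 24.0 kcal/mol for the barrier in electronic energy above the separated molecules at ωB97X-D/def2-TZVP//B3LYP-D3(BJ)/def2-SVP in the gas phase turned out 2.4 kcal/mol too low.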